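`O=[c:2]1[o:6][n:7][c:8]([CH2:4]c2ccc(-c3ccccc3F)cc2)[o:9]1`

Read the left side of the drawing group by group: a methylene carbon, C4, hangs on ring carbon C8, and a carbonyl oxygen outside the ring hangs on ring carbon C2: `O=[c:2]1[o:6][n:7][c:8]([CH2:4]c2ccc(-c3ccccc3F)cc2)[o:9]1>>O=[C:2]=[O:6].Fc1ccccc1-c1ccc([CH2:4][N:7]=[C:8]=[O:9])cc1`.

As drawn, from left to right, this step is a loss of carbon dioxide from a dioxazolone to an isocyanate (the Lossen type).

The reactant `O=[c:2]1[o:6][n:7][c:8]([CH2:4]c2ccc(-c3ccccc3F)cc2)[o:9]1` has a five-membered ring, and going round it, C2 is bonded to O6, O6 to N7, N7 to C8, C8 to O9, and O9 back to C2. C2 therefore has three oxygens around it: O6 and O9 in the ring and the carbonyl oxygen outside it. C8 has N7 and O9 in the ring and C4 outside it, and the drawing shows a double bond between C8 and N7. N7 carries nothing beyond its two ring neighbours, and it has no hydrogen. C4 carries two hydrogens and a benzene ring. That ring bears, at the para position, a second benzene ring with a fluorine ortho to the link between them. No bond of the two benzene rings changes in this step.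

Three bonds break: C4-C8, N7-O6 and C2-O9. One new bond forms: C4-N7. C8-O9 rises to a double bond, and O6-C2 rises to a double bond. The five-membered ring is gone, and two molecules now stand on the right. One is carbon dioxide, `O=[C:2]=[O:6]`, built from C2, O6 and the carbonyl oxygen. The other is `[O:9]=[C:8]=[N:7][CH2:4]c1ccc(-c2ccccc2F)cc1`, where C4 now bears nitrogen and N7 bears no oxygen, and C8 is doubly bonded to both N7 and O9.

Both barriers are electronic energies in the gas phase, counted from the reactant at its lowest located minimum, on geometries from B3LYP-D3(BJ)/def2-SVP.

-3.6 kcal/mol: by so much this step's barrier moves from M06-2X/def2-TZVP, 45.4 kcal/mol, to ωB97M-V/def2-TZVP, 41.8 kcal/mol.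

The 132 steps of its class computed alike show -4.2 kcal/mol in the median for that change, eight of ten between -4.8 kcal/mol and -3.6 kcal/mol: this step lies at the upper edge of that span.

The barrier at M06-2X/def2-TZVP with the class's median added came within 0.6 kcal/mol of the barrier at ωB97M-V/def2-TZVP in eight of ten or more of these steps: allow for as much on a next step of the class.

On this step itself 45.4 kcal/mol with the median added gives 41.2 kcal/mol, 0.6 kcal/mol from the 41.8 kcal/mol at ωB97M-V/def2-TZVP: within that allowance.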